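Which bonds does this step make between its two molecules, and what margin belongs on a further step of its class?

As drawn, the reaction is `CC(=O)[C:8]#[N+:6][N-:7]C.C[C:4](c1ncco1)=[O:5]>>CC(=O)[C:8]1=[N:6][N:7](C)[C@:4](C)(c2ncco2)[O:5]1`.

As drawn, from left to right, this step is a 1,3-dipolar cycloaddition of a nitrile imine to a carbonyl group.

On the left, the nitrile imine carries an acetyl group on C8 and a methyl group on N7, while N6, which stands between them, bears no group at all. In the drawing, C8 and N6 share a triple bond, N6 holds the formal positive charge and N7 the formal negative one. The partner is a ketone: its carbonyl carbon C4, doubly bonded to O5, bears a methyl group and an oxazole ring, attached through the ring carbon that lies between the ring oxygen and the ring nitrogen.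

On the right stands one molecule, with no formal charges. Two bonds form: C8-O5 joins the end carbon of the nitrile imine to the carbonyl oxygen, and N7-C4 joins the methylated nitrogen to the carbonyl carbon. No bond breaks outright. C8-N6 is a double bond in the product, and O5-C4 drops to a single bond. The new five-membered ring runs C8, N6, N7, C4, O5. C4 now bears four different groups, the methyl group, the oxazole ring, O5 and N7, and the product is drawn as one configuration at that centre.

Electronic energies in the gas phase are used throughout; reaction energies are differences between the separate, relaxed molecules of the two sides; the two levels differ in how the energy is computed, not in the structures: the geometries are those of B3LYP-D3(BJ)/def2-SVP.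

This step's reaction energy reads -39.3 kcal/mol at B3LYP/def2-SVP and -47.5 kcal/mol at B3LYP-D3(BJ)/def2-SVP; that is a shift of -8.2 kcal/mol.

In this class, with 67 steps counted, the median shift is -6.0 kcal/mol, with eight of ten between -8.0 kcal/mol and -4.3 kcal/mol; among those counted, this step lies under that span.

For a further step in this class, the class's rule gives that step's reaction energy at B3LYP-D3(BJ)/def2-SVP as the one at B3LYP/def2-SVP less 6.0 kcal/mol, give or take 2.0 kcal/mol, that span's farthest reach from its median; it is the shift's spread that the margin measures: how near either level comes to the true value is another matter.

Applied to this step, the rule turns -39.3 kcal/mol into -45.3 kcal/mol (less 6.0 kcal/mol); at B3LYP-D3(BJ)/def2-SVP the calculation gives -47.5 kcal/mol; the difference, 2.2 kcal/mol, is outside the margin.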